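Which bonds have to be made and broken in `CCC[C@H:5]1[CH2:8][C:4](=O)[CH2:1]1>>CCC[CH:5]=[CH2:1].O=[C:4]=[CH2:8]`, and how high is the barrier of this step? As drawn, from left to right, this step is a [2+2] cycloreversion of a cyclobutanone to a ketene and an alkene. C8-C5 and C1-C4 are the two bonds that break, and no new bond forms between atoms that were unbonded. The reactant `CCC[CH:5]1[CH2:8][C:4](=O)[CH2:1]1` is a four-membered ring in which the carbonyl carbon C4 stands between the methylene carbons C8 and C1. C5, the ring carbon with the propyl group and one hydrogen, is bonded to both C8 and C1. C8-C4 rises to a double bond, which gives the ketene `[CH2:8]=[C:4]=O`, with the oxygen on C4 and two hydrogens on C8. C5-C1 rises to a double bond, which gives the alkene `[CH2:1]=[CH:5]CCC`, with C1 as its methylene end. Gas phase, electronic energies, barriers from the reactant at its lowest located minimum; the geometries come from B3LYP-D3(BJ)/def2-SVP. The barrier of this step: 47.8 kcal/mol at B3LYP/def2-SVP; 46.0 kcal/mol at B3LYP-D3(BJ)/def2-SVP; the move, -1.8 kcal/mol. The class's own record, 44 steps computed alike: a median move of -0.8 kcal/mol, eight of ten from -1.3 kcal/mol to -0.3 kcal/mol: this step lies under the lower end of that span. For a next step computed alike expect the barrier at B3LYP-D3(BJ)/def2-SVP within 0.5 kcal/mol of its barrier at B3LYP/def2-SVP plus the class's median: eight of ten or more of the counted steps lay inside. This step itself: 47.8 kcal/mol at B3LYP/def2-SVP against 46.0 kcal/mol at B3LYP-D3(BJ)/def2-SVP, 1.8 kcal/mol apart; with the median added 47.0 kcal/mol, 1.0 kcal/mol apart: outside the allowance. This step is one of the 44 steps counted.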